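Both reactions take the same partner, `[BH3-:3][NH3+:4]`, to a ketone. In the 3-methoxyphenyl member the ketone is `COc1cccc([C:8](=[O:9])C(F)(F)F)c1`, and in the pentafluorophenyl member it is `[O:9]=[C:8](c1c(F)c(F)c(F)c(F)c1F)C(F)(F)F`. In each ketone the carbonyl carbon C8 bears a trifluoromethyl group and an aryl ring, and only the ring differs. The varied group is therefore bonded directly to a reacting atom. The 3-methoxyphenyl ring has its methoxy group meta to C8, while the pentafluorophenyl ring has fluorine on all five free ring positions, two of them ortho to C8. As drawn, H3 passes from B3 to C8 and H4 passes from N4 to O9. H3-C8 and H4-O9 form, B3-H3 and H4-N4 break, and C8-O9 drops to a single bond, all in the same step.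

The forecaster reasoned that hydride delivery to C8 would be the rate-controlling part. It expected the barrier to depend on how electrophilic C8 is. The 3-methoxyphenyl ring was expected to conjugate with the carbonyl and leave C8 less eager for the hydride. The five fluorines should pull density out of the carbonyl and favour attack at C8. The forecaster argued that the ortho fluorines would twist the ring away from the carbonyl and remove part of its conjugative stabilisation. The forecaster concluded that the pentafluorophenyl member would have the lower barrier, and it also guessed the gap between the two.

What follows is electronic energy at ωB97M-V/def2-TZVP on geometries from B3LYP-D3(BJ)/def2-SVP in the gas phase wherever nothing else is named, with each barrier counted from the separated molecules. The blind forecast that the pentafluorophenyl member would have the lower barrier holds: the barrier in electronic energy above the separated molecules at ωB97M-V/def2-TZVP//B3LYP-D3(BJ)/def2-SVP in the gas phase for the pentafluorophenyl member, -1.2 kcal/mol, is lower than that for the 3-methoxyphenyl member, 2.9 kcal/mol. As for the gap, the blind forecast of 3.0 kcal/mol for the gap by which the pentafluorophenyl member would lie below the other, both barriers taken in electronic energy above the separated molecules at ωB97M-V/def2-TZVP//B3LYP-D3(BJ)/def2-SVP in the gas phase, came out 1.1 kcal/mol too small, which counts as a hit. Side by side in the calculation, the barrier in electronic energy above the separated molecules at ωB97M-V/def2-TZVP//B3LYP-D3(BJ)/def2-SVP in the gas phase of the pentafluorophenyl member lies 4.1 kcal/mol below that of the 3-methoxyphenyl member.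

What do the two transition states look like? The bond orders are of Wiberg's kind, in the IAO basis, at B3LYP-D3(BJ)/def2-SVP. The transition state is early in both members. The varied group stands on C8, the atom that receives H3. For H3-C8, H3-C8 is further along than H4-N4 at the transition state of the 3-methoxyphenyl member, and at the transition state of the pentafluorophenyl member, H4-N4 is less advanced than H3-C8. The bond that gives up H3 comes next: at the transition state of the 3-methoxyphenyl member, B3-H3 is further along than H4-N4, and B3-H3 is further along than H4-N4 at the transition state of the pentafluorophenyl member. Set against the new bond at oxygen, at the transition state of the 3-methoxyphenyl member, H4-O9 is less advanced than B3-H3, and at the transition state of the pentafluorophenyl member, B3-H3 is further along than H4-O9. For the transfer of H4 in the 3-methoxyphenyl member, H4-O9 and H4-N4 are about equally far along at the transition state of the 3-methoxyphenyl member. Across the pair, the two members are about the same in the mean share of their change in bond order that the four forming and breaking bonds have made, the share of its change in bond order that H4-O9 has made, the share of its change in bond order that H3-C8 has made, the share of its change in bond order that H4-N4 has made, the share of its change in bond order that B3-H3 has made and the synchronicity, all at the transition state.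

The step ends in `BN` and an alcohol, `COc1cccc([C@H](O)C(F)(F)F)c1` or `O[C@H](c1c(F)c(F)c(F)c(F)c1F)C(F)(F)F`. For this end point, the reaction energy in electronic energy between the separate, relaxed molecules of the two sides at ωB97M-V/def2-TZVP//B3LYP-D3(BJ)/def2-SVP in the gas phase for the pentafluorophenyl member, -33.9 kcal/mol, is lower than that for the 3-methoxyphenyl member, -26.6 kcal/mol. Finally, the barrier in electronic energy above the separated molecules at B3LYP-D3(BJ)/def2-SVP in the gas phase for the pentafluorophenyl member, -7.4 kcal/mol, is lower than that for the 3-methoxyphenyl member, -3.0 kcal/mol.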